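`O[CH:6]1[O:3][CH2:4][CH2:5]1`

Question: what does replacing the methyl group on C6 of an oxetane by a hydroxy group do to the barrier for splitting the ring into a carbonyl compound and ethylene?

Read the structures as drawn. Both reactants are four-membered rings made of O3, C4, C5 and C6. In the hydroxy member, `O[CH:6]1[O:3][CH2:4][CH2:5]1`, C6 carries a hydroxy group; in the methyl member, `C[CH:6]1[O:3][CH2:4][CH2:5]1`, the same carbon carries a methyl group. Nothing else differs. The hydroxy member reacts as `O[CH:6]1[O:3][CH2:4][CH2:5]1>>O[CH:6]=[O:3].[CH2:4]=[CH2:5]` and the methyl member as `C[CH:6]1[O:3][CH2:4][CH2:5]1>>C[CH:6]=[O:3].[CH2:4]=[CH2:5]`. Two ring bonds are given up: C6-C5 breaks and C4-O3 breaks. Of the two that remain, C6-O3 rises to a double bond and C4-C5 rises to a double bond. The varied group therefore sits directly on a reacting atom, on the carbon that gives up one bond and turns into the carbonyl carbon. The four reacting atoms are the four ring atoms.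

From the structures alone, the forecaster reasoned that C6 would take on electron-poor, carbonyl-like character at the saddle point. It reasoned that the lone pairs of the hydroxy oxygen could donate directly to that carbon, whereas a methyl group was expected to offer only weak help. The forecaster thought that the two oxygens on C6 would also stabilise the hydroxy reactant somewhat, and it judged that this would take away only part of the advantage. The hydroxy member was therefore expected to open with the lower barrier, by a gap of several units.

Now the energies need a convention: energies are given in electronic energy at B3LYP-D3/TZVP in the gas phase, unless something else is named, and a barrier is counted from the reactant as the data set optimised it on its own. The energies are the RGD1 data set's own, at B3LYP-D3/TZVP; the set assigned each saddle point to its reaction with a trained classifier and reports no path followed from any of them at a DFT level; bond orders and charges are ours, at B3LYP-D3(BJ)/def2-SVP on the data set's geometries. For the effect of the one change the calculation gives this result: the barrier in electronic energy at B3LYP-D3/TZVP in the gas phase (above the reactant as the data set optimised it on its own) of the hydroxy member lies 12.5 kcal/mol below that of the methyl member. On which member opens with what barrier: the blind forecast that the hydroxy member would have the lower barrier holds: the barrier in electronic energy at B3LYP-D3/TZVP in the gas phase (above the reactant as the data set optimised it on its own) for the methyl member, 59.6 kcal/mol, is higher than that for the hydroxy member, 47.1 kcal/mol. On the size of the gap: the blind forecast of 4.0 kcal/mol for the gap by which the hydroxy member would lie below the other, both barriers taken in electronic energy at B3LYP-D3/TZVP in the gas phase (above the reactant as the data set optimised it on its own), came out 8.5 kcal/mol too small.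

Next come the two saddle points, and the bond to ask about is the one at the substituted carbon, C6-C5. The calculation gives lengths of 1.95 Å for C6-C5 and 1.99 Å for C4-O3 at the transition state of the hydroxy member. For the other ring it gives lengths of 1.98 Å for C6-C5 and 2.02 Å for C4-O3 at the transition state of the methyl member. How far each bond has changed needs a definition: bond orders are Wiberg bond orders in the IAO basis, at B3LYP-D3(BJ)/def2-SVP on the data set's geometries. Setting the two saddle points side by side, the two members are about the same in the C4-O3 distance, the share of its change in bond order that C6-C5 has made and the share of its change in bond order that C4-O3 has made, all at the transition state. On the position of each saddle point between its two sides: the transition state is central in both members.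

What remains is the product side, formic acid plus ethylene against acetaldehyde plus ethylene, and here the reaction energy in electronic energy at B3LYP-D3/TZVP in the gas phase (between the molecules of the two sides, each as the data set optimised it on its own) for the methyl member, 1.6 kcal/mol, is higher than that for the hydroxy member, -7.1 kcal/mol.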